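Here is what we have on the board: `Cl/[CH:5]=[CH:6]/[CH:7]=[CH2:8].FC[CH:9]=[O:4]>>FC[C@H:9]1[C@H:5](Cl)[CH:6]=[CH:7][CH2:8][O:4]1`. The forecaster thought first of the carbonyl oxygen and judged it reluctant to bond to carbon early. The step drawn here, read from left to right, is a hetero-Diels-Alder reaction of a diene with a heterodienophile. Partner A is `[CH2:8]=[CH:7]/[CH:6]=[CH:5]/Cl`, which bears C5, C6, C7 and C8, and partner B is `[O:4]=[CH:9]CF`, which bears O4 and C9. Let us read the drawing slowly. C5 carries the chlorine and C9 carries the fluoromethyl group. Two bonds form, C5-C9 and C8-O4, and they close a ring of six atoms in the product. C9-O4 drops to a single bond, C5-C6 and C7-C8 drop to single bonds, and C6-C7 rises to a double bond.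

We stay with the forecaster for a moment. With those bonds in view, the forecaster reasoned that C9 would be the electrophilic site and, probably mistakenly, that C5 would be the nucleophilic end of the diene (that end is more likely C8, the one far from the chlorine). The fluoromethyl group was thought to sharpen this by pulling electron density from the carbonyl. The forecaster concluded that C5-C9 should form ahead of C8-O4 and that the oxygen would reach C8 later. The forecaster expected a fairly short C5-C9 distance at the transition state and a considerably longer C8-O4 distance. The forecaster reasoned that a carbonyl would be a poor match for a simple diene and that the fluoromethyl group would lower the barrier somewhat. The forecaster concluded that the transition state would be central, roughly midway between the reactants and the product ring.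

Now we open the calculation and go to the transition state. The optimised structure has a C5-C9 distance of 2.11 Å at the transition state. The forecast of 2.05 Å for C5-C9 is 0.06 Å shorter than the calculated value and counts as a hit. The oxygen side of the ring shows a C8-O4 distance of 2.00 Å. The forecast of 2.35 Å for C8-O4 is 0.35 Å longer than the calculated value. To see the distance still to travel, we set beside these a C5-C9 distance of 1.54 Å at the product end of the path and a C8-O4 distance of 1.41 Å.

Next comes the bookkeeping of the bonds. The bond orders are of Wiberg's kind, in the IAO basis and the charges are IAO charges, at B3LYP-D3(BJ)/def2-SVP. How far have the two new bonds come? The bond order of C5-C9 at the transition state, 0.41, and that of C8-O4, 0.37, are about the same. C5-C9 stands at 42% of its change in bond order at the transition state, and C8-O4 stands at 38% of its change in bond order. The two forming bonds have made 40% of their change in bond order on average, and the calculation adds a synchronicity of 0.94 at the transition state. The blind forecast that the transition state would be central does not hold: this is an early transition state.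

Let us look inside the partners as well. Within the diene we find a C5-C6 bond order of 1.41 at the transition state, a C6-C7 bond order of 1.42 and a C7-C8 bond order of 1.45. The carbonyl shows a C9-O4 bond order of 1.47. As for the course of the path, the path runs in one stage, and along the path C5-C9 and C8-O4 change together. Between the two molecules, partner A has given up 0.18 e of charge at the transition state, and partner B has taken up 0.18 e of charge at the transition state. On the frontier orbitals, the gap from the HOMO of partner B to the LUMO of partner A at B3LYP-D3(BJ)/def2-SVP, 6.2 eV, is larger than the gap from the HOMO of partner A to the LUMO of partner B at B3LYP-D3(BJ)/def2-SVP, 5.4 eV.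

Now we come to the energy, the last question on the board. Unless something else is named, an energy here is an electronic energy at ωB97M-V/def2-TZVP on geometries from B3LYP-D3(BJ)/def2-SVP in the gas phase and a barrier is counted from the separated molecules. What does it cost to bring the partners into this geometry, and what comes back from their contact? The 25.0 kcal/mol of electronic energy to distort partner A, the 14.5 kcal/mol of electronic energy to distort partner B and the electronic interaction energy of -22.3 kcal/mol between them add up to the barrier of 17.2 kcal/mol in electronic energy above the separated molecules at B3LYP-D3(BJ)/def2-SVP in the gas phase. The step as a whole comes with a reaction energy of -29.9 kcal/mol in electronic energy between the separate, relaxed molecules of the two sides at ωB97M-V/def2-TZVP//B3LYP-D3(BJ)/def2-SVP in the gas phase. That leaves the climb itself. Level after level on the same structures (the saddle point and the minima on both sides, from B3LYP-D3(BJ)/def2-SVP), the barrier in electronic energy above the separated molecules in the gas phase reads 17.2 kcal/mol at B3LYP-D3(BJ)/def2-SVP, 25.0 kcal/mol at B3LYP/6-31G(d), 19.6 kcal/mol at M06-2X/6-31G(d), 22.0 kcal/mol at ωB97X-D/def2-SVP and 24.5 kcal/mol at ωB97M-V/def2-TZVP. The blind forecast of 26.0 kcal/mol for the barrier in electronic energy above the separated molecules at ωB97M-V/def2-TZVP//B3LYP-D3(BJ)/def2-SVP in the gas phase lies 1.5 kcal/mol over the calculated value and counts as a hit.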